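Take the step as drawn, `COC(=O)[C:8]1=[CH:3][O:7][C:2]1(C)C>>COC(=O)[C:8]([CH:3]=[O:7])=[C:2](C)C`, and start with the bonds that have to be made and broken. O7-C2 breaks, and that is the one bond drawn as lost. The ring of the reactant has four atoms: C8, C3, O7 and C2. Opening it joins no new pair of atoms. What else changes? The order of bonds already there. C3-C8 drops to a single bond. O7-C3 rises to a double bond, and C8-C2 rises to a double bond too. The ester group on C8 and the two methyl groups on C2 stay as drawn.

The step drawn here, read from left to right, is a four-electron ring opening of a 2H-oxete.

You now have two questions. How high is the barrier, and what is the reaction energy? And how far does each number differ from one level to another?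

The level is B3LYP-D3(BJ)/def2-SVP in the gas phase, the energies are given in electronic energy and a barrier is counted from the reactant at its lowest located minimum, unless something else is named. The saddle point and the minima on both sides were optimised at B3LYP-D3(BJ)/def2-SVP, and every other level you meet here is a single point on those geometries.

What does the optimisation level itself give? The calculation arrives at a barrier of 20.1 kcal/mol at B3LYP-D3(BJ)/def2-SVP in the gas phase, in electronic energy, above the reactant at its lowest located minimum. Beside it stands a -18.7 kcal/mol reaction energy at B3LYP-D3(BJ)/def2-SVP in the gas phase, in electronic energy, between the reactant and the product, each at its lowest located minimum.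

Now the other levels, one change at a time. Start with B3LYP/def2-SVP, which carries no dispersion term. This single point comes to a barrier of 20.9 kcal/mol at B3LYP/def2-SVP//B3LYP-D3(BJ)/def2-SVP in the gas phase, in electronic energy, above the reactant at its lowest located minimum. For the whole step you have a -17.9 kcal/mol reaction energy at B3LYP/def2-SVP//B3LYP-D3(BJ)/def2-SVP in the gas phase, in electronic energy, between the reactant and the product, each at its lowest located minimum. And the shift? In electronic energy in the gas phase, the change from B3LYP-D3(BJ)/def2-SVP to B3LYP/def2-SVP//B3LYP-D3(BJ)/def2-SVP moves the barrier, counted from the reactant at its lowest located minimum, by 0.8 kcal/mol: the two values count as about the same.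

Next, change the basis set and keep the functional: what does B3LYP-D3(BJ)/def2-TZVP give? You get a barrier of 18.6 kcal/mol at B3LYP-D3(BJ)/def2-TZVP//B3LYP-D3(BJ)/def2-SVP in the gas phase, in electronic energy, above the reactant at its lowest located minimum, with a -18.3 kcal/mol reaction energy at B3LYP-D3(BJ)/def2-TZVP//B3LYP-D3(BJ)/def2-SVP in the gas phase, in electronic energy, between the reactant and the product, each at its lowest located minimum. In electronic energy in the gas phase, the change from B3LYP-D3(BJ)/def2-SVP to B3LYP-D3(BJ)/def2-TZVP//B3LYP-D3(BJ)/def2-SVP lowers the barrier, counted from the reactant at its lowest located minimum, by 1.5 kcal/mol.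

Now swap the functional and keep the basis set, which brings you to PBE0-D3(BJ)/def2-SVP. Here the step has a barrier of 23.8 kcal/mol at PBE0-D3(BJ)/def2-SVP//B3LYP-D3(BJ)/def2-SVP in the gas phase, in electronic energy, above the reactant at its lowest located minimum, and the two ends are separated by a -14.6 kcal/mol reaction energy at PBE0-D3(BJ)/def2-SVP//B3LYP-D3(BJ)/def2-SVP in the gas phase, in electronic energy, between the reactant and the product, each at its lowest located minimum. In electronic energy in the gas phase, the change from B3LYP-D3(BJ)/def2-SVP to PBE0-D3(BJ)/def2-SVP//B3LYP-D3(BJ)/def2-SVP raises the barrier, counted from the reactant at its lowest located minimum, by 3.7 kcal/mol.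

Two levels remain. Take ωB97X-D/def2-TZVP next, where the calculation yields a barrier of 23.8 kcal/mol at ωB97X-D/def2-TZVP//B3LYP-D3(BJ)/def2-SVP in the gas phase, in electronic energy, above the reactant at its lowest located minimum. The step as a whole shows a -14.6 kcal/mol reaction energy at ωB97X-D/def2-TZVP//B3LYP-D3(BJ)/def2-SVP in the gas phase, in electronic energy, between the reactant and the product, each at its lowest located minimum. In electronic energy in the gas phase, the change from B3LYP-D3(BJ)/def2-SVP to ωB97X-D/def2-TZVP//B3LYP-D3(BJ)/def2-SVP raises the barrier, counted from the reactant at its lowest located minimum, by 3.7 kcal/mol.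

And the last one, ωB97M-V/def2-TZVP? There you find a barrier of 23.7 kcal/mol at ωB97M-V/def2-TZVP//B3LYP-D3(BJ)/def2-SVP in the gas phase, in electronic energy, above the reactant at its lowest located minimum, paired with a -14.8 kcal/mol reaction energy at ωB97M-V/def2-TZVP//B3LYP-D3(BJ)/def2-SVP in the gas phase, in electronic energy, between the reactant and the product, each at its lowest located minimum. In electronic energy in the gas phase, the change from B3LYP-D3(BJ)/def2-SVP to ωB97M-V/def2-TZVP//B3LYP-D3(BJ)/def2-SVP raises the barrier, counted from the reactant at its lowest located minimum, by 3.6 kcal/mol.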